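The forecaster pictured a concerted, cyclic hydrogen-transfer ring opening on first look at the structures, with the amine-bearing three-membered ring as the homo-ene donor and the nitrogen-nitrogen double bond as the enophile.

Atoms first, so I can find them again: partner A is `C[C:6]1([NH2:2])C[CH2:3]1`, which bears N2, C3, H2 and C6, and partner B is `[H]/[N:7]=[N:4]\[H]`, which bears N4 and N7. C6 carries the methyl group, the amine nitrogen N2 and two ring carbons. One of those ring carbons is the methylene C3, and the other is a second methylene. N7-H2 and C3-N4 form, while N2-H2 and C3-C6 break. C6-N2 rises to a double bond and N4-N7 drops to a single bond. Drawn as a loop, H2, N2, C6, C3, N4 and N7 make a ring of six atoms. The product is an open chain with the imine at one end and the hydrazine unit at the other.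

Back to the forecaster's reasoning. The forecaster reasoned that the three-membered ring would offer no pi bond aligned for overlap. It reasoned that C3-C6 would have to stretch before C3-N4 could form. That should make the step harder than an ordinary ene reaction with an olefin partner, and the forecaster estimated its barrier on that argument. The forecaster argued that a strongly exothermic step should not have a late transition state. It expected a stretched C3-C6 bond at the saddle point. It pictured H2 in transit between N2 and N7, with N7-H2 on its way to a normal length. The forecaster concluded that the transition state would be central.

Now the calculation, and the saddle point itself comes first. The optimised structure has a single imaginary frequency of 254i cm-1. In that mode, C3-N4 makes up 52% of the stretching of the four forming and breaking bonds in the imaginary mode, and N7-H2 makes up 37% of the stretching of the four forming and breaking bonds in the imaginary mode.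

How high is the step? One convention to note for all the energies: the level is M06-2X/def2-TZVP//B3LYP-D3(BJ)/def2-SVP in the gas phase and the energies are given in electronic energy, unless something else is named; a barrier is counted from the complex of the two partners. Across the whole path there is a reaction energy of -35.5 kcal/mol in electronic energy between the minima at the two ends of the path at M06-2X/def2-TZVP//B3LYP-D3(BJ)/def2-SVP in the gas phase. For the climb itself, the barrier in electronic energy above the complex of the two partners in the gas phase, always with the saddle point and the minima on both sides as optimised at B3LYP-D3(BJ)/def2-SVP, comes to 33.6 kcal/mol at B3LYP-D3(BJ)/def2-SVP, 45.4 kcal/mol at ωB97M-V/def2-TZVP and 45.8 kcal/mol at M06-2X/def2-TZVP. The blind forecast of 33.0 kcal/mol for the barrier in electronic energy above the complex of the two partners at M06-2X/def2-TZVP//B3LYP-D3(BJ)/def2-SVP in the gas phase lies 12.8 kcal/mol under the calculated value.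

Where does that energy go? The electronic distortion energy of partner B at B3LYP-D3(BJ)/def2-SVP in the gas phase, 2.2 kcal/mol, is smaller than that of partner A, 55.9 kcal/mol. Against that stands an electronic interaction energy of -29.1 kcal/mol between the two distorted partners at the transition state at B3LYP-D3(BJ)/def2-SVP in the gas phase. On the orbital side, the gap from the HOMO of partner B to the LUMO of partner A at B3LYP-D3(BJ)/def2-SVP, 8.0 eV, is larger than the gap from the HOMO of partner A to the LUMO of partner B at B3LYP-D3(BJ)/def2-SVP, 4.5 eV.

Next the geometry, one bond at a time. For the ring bond, the path offers C3-C6 at 1.52 Å at the reactant end of the path and C3-C6 at 2.32 Å at the transition state. The forecast of 2.10 Å for C3-C6 is 0.22 Å shorter than the calculated value.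

Then the hydrogen. Its donating side has N2-H2 at 1.02 Å at the reactant end of the path and N2-H2 at 1.08 Å at the transition state. Its receiving side has N7-H2 at 1.02 Å at the product end of the path and N7-H2 at 1.69 Å at the transition state. The forecast of 1.38 Å for N7-H2 is 0.31 Å shorter than the calculated value.

The carbon-nitrogen bond being made shows C3-N4 at 2.35 Å, and then C3-N4 at 1.45 Å at the product end of the path.

How far has each bond come? For the bond orders and charges, the bond orders are of Wiberg's kind, in the IAO basis and the charges are IAO charges, at B3LYP-D3(BJ)/def2-SVP. At the saddle point the bonds being made have N7-H2 with a bond order of 0.18 at the transition state and C3-N4 with a bond order of 0.34. The bonds being broken have N2-H2 with a bond order of 0.71 and C3-C6 with a bond order of 0.22. The two remaining bonds have C6-N2 with a bond order of 1.54 and N4-N7 with a bond order of 1.63.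

On the atoms, the amine nitrogen comes with N2 with a charge of -0.55 e at the reactant end of the path and N2 with a charge of -0.37 e at the transition state. The ring methylene comes with C3 with a charge of -0.31 e at the reactant end of the path and C3 with a charge of -0.45 e at the transition state.

Now the same bonds as progress. C3-C6 has covered 78% of the way to its product bond order, and N2-H2 has covered 21% of the way to its product bond order. On the bonds being made, C3-N4 has covered 33% of the way to its product bond order, and N7-H2 has covered 17% of the way to its product bond order. On average the four forming and breaking bonds stand at 37% of their change in bond order. The blind forecast that the transition state would be central does not hold: the transition state is early.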